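Question: for the rearrangement `C[O:6][C@@H:2](C)[NH:7][OH:8]>>C[O:6][NH:7][C@@H:2](C)[OH:8]`, what could be foreseen from the structures alone about the saddle point and the barrier, and what does the calculation give?

The forecaster could see the two drawn structures, the list of bonds that change, and the level and medium of the calculation. It could see no computed number. In the reactant `C[O:6][C@@H:2](C)[NH:7][OH:8]` the carbon C2 carries a methyl group, the methoxy oxygen O6 and the nitrogen N7, and N7 carries the hydroxyl oxygen O8. In the product `C[O:6][NH:7][C@@H:2](C)[OH:8]` the two oxygens have changed places. N7-O6 forms and C2-O8 forms. N7-O8 breaks and C2-O6 breaks. The four reacting atoms C2, O6, N7 and O8 make up a ring of four atoms at the transition state.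

The forecaster reasoned that both sides contain one carbon-oxygen and one nitrogen-oxygen single bond. The energy change should therefore be small in its view. From that it inferred that the transition state would be central. The two partial carbon-oxygen bonds were expected to be equally long, each stretched beyond an ordinary single bond. On the barrier, the forecaster argued that an exchange of two groups through a four-centre ring would be hard. It reasoned that the oxygens could not keep good overlap with carbon and nitrogen at once, and that the ring angles would be poor. The forecaster thought that the methyl group on C2 and the lone pair on N7 would help only a little. It therefore expected a high barrier.

Now the saddle point itself. For the four changing bonds the calculation gives 1.92 Å for N7-O6 and 1.95 Å for C2-O8 and 1.95 Å for N7-O8 and 1.91 Å for C2-O6 at the transition state. A word on definitions comes next: bond orders are Wiberg bond orders in the IAO basis and charges are IAO charges, at B3LYP-D3(BJ)/def2-SVP on the data set's geometries. On the breaking bonds, the bond order of C2-O6 at the transition state, 0.36, is smaller than that of N7-O8, 0.43. On the forming bonds, the bond order of N7-O6 at the transition state, 0.42, is larger than that of C2-O8, 0.35. At carbon, at the transition state, C2-O8 is less advanced than C2-O6. Over the whole ring, the four forming and breaking bonds have made 50% of their change in bond order on average at the transition state. The charges in the ring show C2 with a charge of 0.25 e and N7 with a charge of -0.20 e. The two oxygens appear as O8 with a charge of -0.62 e and O6 with a charge of -0.46 e.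

The energies need their convention: energies are given in electronic energy at B3LYP-D3/TZVP in the gas phase, unless something else is named, and a barrier is counted from the reactant as the data set optimised it on its own. Bond orders and charges are ours, at B3LYP-D3(BJ)/def2-SVP on the geometries of the RGD1 data set; the energies are that set's own, at B3LYP-D3/TZVP; the set assigned the saddle point to this reaction with a trained classifier, and it reports no path followed from it at a DFT level. For the forward direction the calculation gives a barrier in electronic energy at B3LYP-D3/TZVP in the gas phase (above the reactant as the data set optimised it on its own) that comes to 68.5 kcal/mol. Between the two sides it gives a reaction energy in electronic energy at B3LYP-D3/TZVP in the gas phase (between the molecules of the two sides, each as the data set optimised it on its own) that comes to -0.1 kcal/mol. For the way back it gives a reverse barrier of 68.6 kcal/mol in electronic energy at B3LYP-D3/TZVP in the gas phase (above the product as the data set optimised it on its own).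

The verdicts come item by item. On the place of the transition state: the blind forecast that the transition state would be central holds: the saddle point is central. On the forming bond at carbon: the blind forecast of 2.00 Å for C2-O8 at the transition state came out 0.05 Å too long, which counts as a hit. On the breaking bond at carbon: the forecast of 2.00 Å for C2-O6 came out 0.09 Å too long, which counts as a hit. On the barrier: the blind forecast of 52.0 kcal/mol for the barrier in electronic energy at B3LYP-D3/TZVP in the gas phase (above the reactant as the data set optimised it on its own) came out 16.5 kcal/mol too low.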